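`COc1ccc([C:6]2=[C:2](C)[CH2:9][S:3](=O)(=O)[CH2:8]2)cc1`

Each reactant is a ring of five atoms. S3 carries two oxygen atoms and is bound to the methylene carbons C8 and C9, and these are bound to C6 and C2, the two ends of the ring double bond. C2 bears a methyl group in both members. C6 bears the group that varies: 4-methoxyphenyl in `COc1ccc([C:6]2=[C:2](C)[CH2:9][S:3](=O)(=O)[CH2:8]2)cc1` and methoxy in `COC1=C(C)CS(=O)(=O)C1`.

Which bonds have to change? C9-S3 breaks, C8-S3 breaks, and sulfur dioxide leaves. C9-C2 rises to a double bond, C6-C8 rises to a double bond, and C2-C6 drops to a single bond. The varied group therefore sits on an atom of the ring double bond, and C6 is next to C8, one of the two carbons that part from S3.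

What should a group on C6 do to the barrier? The forecaster pictured the pi density of the ring being pushed toward the departing sulfur. A group on C6 would then matter through how much density it could feed into the ring alkene and the developing diene. The forecaster expected an oxygen lone pair directly on C6 to be a much stronger donor. It reasoned that the 4-methoxyphenyl group would donate through its benzene ring and that its help to the diene would be diluted. The forecaster expected the methoxy member to have the lower barrier. It thought that this kind of loss of sulfur dioxide would respond weakly to substituents, and it expected a small gap.

Energies are given in electronic energy at ωB97M-V/def2-TZVP//B3LYP-D3(BJ)/def2-SVP in the gas phase, unless something else is named, and a barrier is counted from the reactant at its lowest located minimum. The blind forecast that the methoxy member would have the lower barrier holds: the barrier in electronic energy above the reactant at its lowest located minimum at ωB97M-V/def2-TZVP//B3LYP-D3(BJ)/def2-SVP in the gas phase for the 4-methoxyphenyl member, 35.4 kcal/mol, is higher than that for the methoxy member, 31.4 kcal/mol. On the size of the difference, the blind forecast of 1.5 kcal/mol for the gap by which the methoxy member would lie below the other, both barriers taken in electronic energy above the reactant at its lowest located minimum at ωB97M-V/def2-TZVP//B3LYP-D3(BJ)/def2-SVP in the gas phase, came out 2.5 kcal/mol too small. Going from one member to the other, the barrier in electronic energy above the reactant at its lowest located minimum at ωB97M-V/def2-TZVP//B3LYP-D3(BJ)/def2-SVP in the gas phase of the 4-methoxyphenyl member lies 4.0 kcal/mol above that of the methoxy member.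

Now each transition state, taken one bond at a time. The carbon next to C6 is C8, and the bond to ask about is C8-S3. C8-S3 at the transition state of the 4-methoxyphenyl member, 2.13 Å, is longer than that bond at the transition state of the methoxy member, 2.08 Å. The bond orders are of Wiberg's kind, in the IAO basis, at B3LYP-D3(BJ)/def2-SVP. For this bond, the share of its change in bond order that C8-S3 has made at the transition state of the 4-methoxyphenyl member, 43%, is larger than that at the transition state of the methoxy member, 36%.

Then comes C9-S3, on the side of C2 and its methyl group. In the calculation, the share of its change in bond order that C9-S3 has made at the transition state of the 4-methoxyphenyl member, 63%, is larger than that at the transition state of the methoxy member, 57%.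

How do the two breaking bonds stand within each member? C8-S3 at the transition state of the 4-methoxyphenyl member, 2.13 Å, is shorter than C9-S3, 2.46 Å, and C9-S3 at the transition state of the methoxy member, 2.36 Å, is longer than C8-S3, 2.08 Å. In terms of bond order, C9-S3 is further along than C8-S3 at the transition state of the 4-methoxyphenyl member. As for the place on the path, the transition state is central in both members.

Where does each step end? The reaction energy in electronic energy between the separate, relaxed molecules of the two sides at ωB97M-V/def2-TZVP//B3LYP-D3(BJ)/def2-SVP in the gas phase for the 4-methoxyphenyl member, 19.9 kcal/mol, is higher than that for the methoxy member, 14.5 kcal/mol. For comparison, the barrier in electronic energy above the reactant at its lowest located minimum at B3LYP-D3(BJ)/def2-SVP in the gas phase for the 4-methoxyphenyl member, 20.7 kcal/mol, is higher than that for the methoxy member, 17.9 kcal/mol.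

Does the C9-S3 distance at the transition state go along with the barrier in this pair? C9-S3 at the transition state of the methoxy member, 2.36 Å, is shorter than that bond at the transition state of the 4-methoxyphenyl member, 2.46 Å.

In this pair the lower barrier in electronic energy above the reactant at its lowest located minimum at ωB97M-V/def2-TZVP//B3LYP-D3(BJ)/def2-SVP in the gas phase goes with the shorter C9-S3 distance at the transition state.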